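In the structures as drawn, `[c:8]1c(OC[CH:4]=[CH2:1])c(C[C@@H]2[C@@]3([C@H](C(C)(CCC3)C)CC[C@]2(O)C)C)c(O)cc1C>>[CH2:1]1[CH:4]COc2c(c(O)cc(C)[c:8]12)C[C@H]1[C@@](O)(C)CC[C@@H]2[C@]1(C)CCCC2(C)C`, the reactant carries its radical on the ring carbon C8. One ring neighbour of C8 bears the methyl group, and the other bears the oxygen of the allyl group. The remaining ring positions hold a hydroxyl group and a methylene link to a fused bicyclic unit with a tertiary alcohol. In the allyl group, the oxygen is joined through a methylene carbon to C4, and C4 is double-bonded to the terminal carbon C1.

The drawing shows an attack of an aryl radical on an allyl group that closes a six-membered ring. Reading the two sides together, the bond C1-C8 forms, and C1-C4 falls to a single bond. In the product, C4 bears the radical, and the new ring contains the oxygen.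

Two questions about the transition state are open. How close do C1 and C8 stand there, and how far has the double bond stretched? The optimised transition state has C1-C8 at 2.32 Å at the saddle point, and the product has C1-C8 measuring 1.51 Å at the product end. For the pair C1 and C4, the reactant shows C1-C4 of length 1.32 Å at the reactant end. The transition state has a C1-C4 length of 1.34 Å at the saddle, and the product has a C1-C4 length of 1.48 Å at the product end.

What remains is the energy: how high does the barrier lie, and what is the balance of the step? For these two quantities, the measure is gas-phase free energy (298 K, 1 atm, Grimme's treatment of low modes), from the starting minimum. The coordinates and energies stem from a neural network potential, OrbMol v2. The reactant faces a barrier of 7.8 kcal/mol. The balance of the step is a reaction energy that comes to -37.2 kcal/mol from the first minimum to the last. The path started from one starting conformer. The potential was fitted to ωB97M-V with def2-TZVPD.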